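`C[C@@:4]1(c2ccc(Br)cc2)[CH:8]=[CH:9][CH2:1][S:2]1(=O)=O`

What becomes of the methyl and the aryl group on C4 when this ring gives up sulfur dioxide, and does the shape of the new alkene show up in the barrier?

Start with the drawing, `C[C@@:4]1(c2ccc(Br)cc2)[CH:8]=[CH:9][CH2:1][S:2]1(=O)=O`. The ring has five members: C4, C8, C9, C1 and S2. S2 carries two oxygens and is bonded to C4 and to C1. C4 bears a methyl group and a para-bromophenyl group, and C1 is a plain methylene carbon. C8 and C9 share the ring's double bond, and each of them has one hydrogen. The second drawing, `C[C@:4]1(c2ccc(Br)cc2)[CH:8]=[CH:9][CH2:1][S:2]1(=O)=O`, has the same atoms and the same connections, and it is the mirror image of the first. The hand is arbitrary: either enantiomer can take either of the two paths that follow.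

Now read the change. C4-S2 and C1-S2 break, and S2 leaves with its two oxygens as sulfur dioxide. C4-C8 rises to a double bond, C9-C1 rises to a double bond, and C8-C9 drops to a single bond. Each path is one reaction step with this same list of bonds, and the two differ in the geometry of the new C4-C8 double bond. The Z-alkene path gives `[CH2:1]=[CH:9]/[CH:8]=[C:4](/C)c1ccc(Br)cc1`, with the aryl group cis to C9. The E-alkene path gives `[CH2:1]=[CH:9]/[CH:8]=[C:4](\C)c1ccc(Br)cc1`, with the methyl group cis to C9.

The forecaster pictured one group on C4 swinging inward toward C9 and the other swinging outward. The forecaster reasoned that the Z-alkene path would send the aryl group inward and that the E-alkene path would send the methyl group inward. An inward aryl ring should pass close to a hydrogen, which the forecaster mistakenly took to be the one on C9 rather than the inward one on C1. It should also twist out of conjugation with the developing double bond at C4. The forecaster thought that the compact methyl group would have no such conjugation to lose. The forecaster expected that the E-alkene path would have the lower barrier.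

One convention comes in here: the level is ωB97M-V/def2-TZVP//B3LYP-D3(BJ)/def2-SVP in the gas phase and the energies are given in electronic energy, unless something else is named; a barrier is counted from the reactant at its lowest located minimum. Concerning the two barriers, the blind forecast that the E-alkene path would have the lower barrier does not hold: the barrier in electronic energy above the reactant at its lowest located minimum at ωB97M-V/def2-TZVP//B3LYP-D3(BJ)/def2-SVP in the gas phase on the E-alkene path, 32.4 kcal/mol, and that on the Z-alkene path, 31.9 kcal/mol, are about the same. Set side by side, the barrier in electronic energy above the reactant at its lowest located minimum at ωB97M-V/def2-TZVP//B3LYP-D3(BJ)/def2-SVP in the gas phase of the Z-alkene path and that of the E-alkene path lie 0.5 kcal/mol apart, which counts as about the same. The Z-alkene path and the E-alkene path lie too close to name a winner.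

How far along the way do the two saddle points stand? Bond orders are Wiberg bond orders in the IAO basis and charges are IAO charges, at B3LYP-D3(BJ)/def2-SVP. Placed between the ring and the separated products, the transition state is central in both paths. Next comes the reacting core: the two paths are about the same in the mean share of their change in bond order that the two breaking bonds have made, the charge on C4, the charge on C1, the charge on S2 and the synchronicity, all at the transition state.

What about the separated products, the two diene isomers each with sulfur dioxide? The reaction energy in electronic energy between the separate, relaxed molecules of the two sides at ωB97M-V/def2-TZVP//B3LYP-D3(BJ)/def2-SVP in the gas phase on the E-alkene path, 14.2 kcal/mol, and that on the Z-alkene path, 14.0 kcal/mol, are about the same.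

A last question concerns the barriers at the level used for the geometries. The barrier in electronic energy above the reactant at its lowest located minimum at B3LYP-D3(BJ)/def2-SVP in the gas phase on the E-alkene path, 17.7 kcal/mol, and that on the Z-alkene path, 17.9 kcal/mol, are about the same.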